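A: Start from the reactant, `[H]/[N:7]=[C:10](/[CH:5]=[C:9](/C)[NH2:4])[CH2:2]C`. C10 is an imine carbon: it is doubly bonded to N7, carries an ethyl group through C2, and is joined to C5. C5 is doubly bonded to C9, which holds a methyl group and the amino nitrogen N4, and H4 is one of the hydrogens on N4.

B: And the products?

A: Ethane, `C[CH3:2]`, and the cumulated fragment `[H]/[N:4]=[C:9](\C)[CH:5]=[C:10]=[NH:7]`. Read off the drawings, C2-C10 breaks and N4-H4 breaks, while C2-H4 forms. Along the chain, C9-N4 rises to a double bond, C9-C5 drops to a single bond and C10-C5 rises to a double bond.

B: Which atoms make the ring at the saddle point?

A: Six of them: H4, N4, C9, C5, C10 and C2. N7 stays outside it.

B: What would someone say from the structures alone?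

A: The forecaster reasoned that an unactivated carbon-carbon single bond has to be cut and that the hydrogen goes to a carbon with nothing to steady a partial charge. It reasoned that the N-H bond is fairly strong and that the cyclic array gets no help from polarity, so the barrier should be high. The forecaster assumed an energy-consuming step, so the transition state was expected to be late. The forecaster argued that the heavy-atom bond must lengthen before C2 can take the hydrogen, so C2-C10 should change before N4-H4. It expected no intermediate, and the path should run in one stage.

B: Then follow the path. Conventions before anything else.

A: For the energies, unless something else is named, an energy here is an electronic energy at B3LYP-D3(BJ)/def2-SVP in the gas phase, and a barrier is counted from the minimum at the reactant end of the path. On the other quantities, the bond orders are of Wiberg's kind, in the IAO basis and the charges are IAO charges.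

B: Take a point on the way to the top. Where do C2, C10 and H4 stand there?

A: In the calculation, at 24% of the stretch of the path in which the bonds change the electronic energy at B3LYP-D3(BJ)/def2-SVP in the gas phase is 42.5 kcal/mol above the minimum at the reactant end of the path, with C2-H4 at 1.89 Å (bond order 0.04), N4-H4 at 1.01 Å (0.85), C2-C10 at 2.08 Å (0.74).

B: How high is the top?

A: The path passes over a 65.2 kcal/mol barrier in electronic energy above the minimum at the reactant end of the path at B3LYP-D3(BJ)/def2-SVP in the gas phase. On the same geometries the second method yields a 71.6 kcal/mol barrier in electronic energy above the minimum at the reactant end of the path at ωB97M-V/def2-TZVP//B3LYP-D3(BJ)/def2-SVP in the gas phase.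

B: And against the number put down beforehand?

A: On the height, the blind forecast of 56.0 kcal/mol for the barrier in electronic energy above the minimum at the reactant end of the path at B3LYP-D3(BJ)/def2-SVP in the gas phase was 9.2 kcal/mol too low.

B: Where on the path does that top lie?

A: The transition state comes at 62% of the stretch of the path in which the bonds change. As to its character, the blind forecast that the transition state would be late does not hold: judged by how far the bond changes have come, the transition state is central.

B: Now the hydrogen. Does it leave N4 and reach C2 in separate moves?

A: Regarding the two bonds to H4, along the path N4-H4 and C2-H4 change together.

B: And the carbon-carbon bond relative to the N-H bond?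

A: The blind forecast that C2-C10 would change before N4-H4 along the path has the numbers leaning in its favour: they put C2-C10 ahead, though not by enough on every measure for a firm call.

B: Any stop along the way?

A: For the shape of the profile, the forecast that the path would run in one stage holds: the path runs in one stage.

B: Finish at the product end. Look at the former H4 on C2 and at the gap between C2 and C10.

A: The computed path shows that at 98% of the stretch of the path in which the bonds change the electronic energy at B3LYP-D3(BJ)/def2-SVP in the gas phase is 40.1 kcal/mol above the minimum at the reactant end of the path, with C2-H4 at 1.08 Å (bond order 0.87), N4-H4 at 1.80 Å (0.07), C2-C10 at 2.66 Å (0.02).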